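`N[C:3](=O)[C@H:1](O)[C@H:7](O)[C:9](N)=O`

A: Start with the groups on the reacting atoms. C1 and C7 are bonded to each other and each carries a hydroxyl group. C3 and C9 are the carbons of two carboxamide groups, with C3 joined to C1 and C9 joined to C7.

B: And the step as drawn?

A: The step is `N[C:3](=O)[C@H:1](O)[C@H:7](O)[C:9](N)=O>>O/[CH:1]=[CH:7]\O.N[C:3](=O)[C:9](N)=O`. C1-C3 and C7-C9 break, C9-C3 forms, and C1-C7 rises to a double bond. The reacting atoms form a ring of four atoms at the transition state.

B: What would one expect from these structures alone?

A: The forecaster reasoned that an exchange of two sigma bonds across four atoms would be orbitally disfavored. It argued that this and the strength of the carbon-carbon bonds should set the cost of the climb. The forecaster thought the hydroxyl groups would stabilize positive character on C1 and C7. It reasoned that C3 and C9 could carry negative charge. The forecaster assumed the two halves could not change evenly, and that one bond would lead. It expected C1-C3 to stretch first. Only then should C3 swing toward C9 and C7-C9 break as C9-C3 closes. The forecaster concluded that these two phases would make a path in two stages. It expected a central transition state, about midway between reactant and product.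

B: On what footing do the numbers stand?

A: Energies are given in electronic energy at B3LYP-D3(BJ)/def2-SVP in the gas phase, unless something else is named, and a barrier is counted from the minimum at the reactant end of the path. Bond orders are Wiberg bond orders in the IAO basis.

B: How high is the top of the path?

A: The climb comes out as a barrier in electronic energy above the minimum at the reactant end of the path at B3LYP-D3(BJ)/def2-SVP in the gas phase that comes to 81.4 kcal/mol. Beside it stands a barrier in electronic energy above the minimum at the reactant end of the path at ωB97M-V/def2-TZVP//B3LYP-D3(BJ)/def2-SVP in the gas phase that comes to 85.4 kcal/mol. The blind forecast of 68.0 kcal/mol for the barrier in electronic energy above the minimum at the reactant end of the path at B3LYP-D3(BJ)/def2-SVP in the gas phase came out 13.4 kcal/mol too low.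

B: Where does the transition state lie?

A: The transition state lies at 44% of the stretch of the path in which the bonds change. The blind forecast that the transition state would be central holds: judged by how far the bond changes have come, the transition state is central.

B: What do C3 and its neighbours show a little further on?

A: Look at C9-C3, C1-C3 and C7-C9: 51% into the stretch of the path in which the bonds change, the electronic energy at B3LYP-D3(BJ)/def2-SVP in the gas phase stands at 78.9 kcal/mol above the minimum at the reactant end of the path; C9-C3 is 1.79 Å long (bond order 0.67), C1-C3 is 1.61 Å long (0.79), C7-C9 is 2.39 Å long (0.08).

B: Do the bonds change together or one after the other?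

A: The blind forecast that C1-C3 would change before C7-C9 along the path does not hold: along the path C1-C3 lags behind C7-C9. Along the path C1-C3 lags behind C9-C3. The blind forecast that the path would run in two stages does not hold: the path runs in one stage.

B: What remains of C1-C3 at the far side of the stretch?

A: 99% into the stretch of the path in which the bonds change, the electronic energy at B3LYP-D3(BJ)/def2-SVP in the gas phase stands at 41.2 kcal/mol above the minimum at the reactant end of the path; C9-C3 is 1.54 Å long (bond order 0.89), C1-C3 is 2.29 Å long (0.14), C7-C9 is 2.73 Å long (0.01). At 99% of that stretch the path is not yet at its end: the energy there lies 25.6 kcal/mol above the minimum at the product end of the path. The step carries a reaction energy in electronic energy between the minima at the two ends of the path at B3LYP-D3(BJ)/def2-SVP in the gas phase that comes to 15.6 kcal/mol.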